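`C[C:9](C)=[CH2:8].[H]/[N:1]=[C:7](/O)[CH3:4]`

Notes to self on the fork from `C[C:9](C)=[CH2:8]` and `[H]/[N:1]=[C:7](\C)O`. Reading the drawings: in the alkene, C9 carries two methyl groups and C8 is a plain methylene end. In the imine partner, N1 bears one hydrogen, and C7 bears a hydroxyl group and a methyl group. That methyl carbon is C4 in the labelling of channel 2, and H4 is one of its hydrogens.

Channel 1 is `C[C:9](C)=[CH2:8].[H]/[N:1]=[C:7](\C)O>>C[C:9]1(C)[NH:1][C:7](C)(O)[CH2:8]1`. Two bonds are new, C7-C8 forms and N1-C9 forms, and the reacting atoms make a ring of four atoms. In the product C9-C8 drops to a single bond, and C7-N1 drops to a single bond as well. The result is the four-membered ring `CC1(C)CC(C)(O)N1`.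

Channel 2 is `C[C:9](C)=[CH2:8].[H]/[N:1]=[C:7](/O)[CH3:4]>>C[C:9](C)([NH:1][C:7](O)=[CH2:4])[CH3:8]`. Here C9-N1 forms and C8-H4 forms, while C4-H4 breaks. C7-C4 rises to a double bond, and C9-C8 and C7-N1 each drop to a single bond. The reacting atoms make a ring of six atoms, and the product `C=C(O)NC(C)(C)C` is open-chain.

What one would guess from the structures alone. The forecaster reasoned that the four-membered closure would ask two sigma bonds to form between two pi bonds whose orbitals should be poorly matched. It reasoned that the two partners would not make a good polar pair, and that the methyl groups on C9 would get in the way of nitrogen. For the six-membered ring the forecaster expected no such mismatch, with the changing bonds spread over a roomier ring. The forecaster thought the hydroxyl group on C7 would help the developing double bond, and that nitrogen going to the substituted carbon would help too. The forecaster judged that channel 2 would have the lower barrier, by a gap it put a number on.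

Now the saddle points. For the bookkeeping, bond orders are Wiberg bond orders in the IAO basis, at B3LYP-D3(BJ)/def2-SVP on the data set's geometries. In the four-membered ring, C7-C8 stands at 42% of its change in bond order at the transition state of channel 1, and N1-C9 stands at 29% of its change in bond order. On position: the transition state of channel 1 is early. In the six-membered ring, C8-H4 stands at 60% of its change in bond order at the transition state of channel 2, C4-H4 stands at 66% of its change in bond order, and C9-N1 stands at 33% of its change in bond order. Setting the hydrogen's new bond beside the bond to nitrogen: at the transition state of channel 2, C8-H4 is further along than C9-N1. On position again: the transition state of channel 2 is central. Side by side, the synchronicity at the transition state of channel 1, 0.82, and that at the transition state of channel 2, 0.81, are about the same.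

Energies next; the convention: what follows is electronic energy at B3LYP-D3/TZVP in the gas phase wherever nothing else is named, with each barrier counted from the separate reactants, each as the data set optimised it on its own. The energies are the RGD1 data set's own, at B3LYP-D3/TZVP; the set assigned each saddle point to its reaction with a trained classifier and reports no path followed from any of them at a DFT level; bond orders and charges are ours, at B3LYP-D3(BJ)/def2-SVP on the data set's geometries. On which barrier: the blind forecast that channel 2 would have the lower barrier holds: the barrier in electronic energy at B3LYP-D3/TZVP in the gas phase (above the separate reactants, each as the data set optimised it on its own) on channel 2, 40.6 kcal/mol, is lower than that on channel 1, 62.5 kcal/mol. The calculation says that the barrier in electronic energy at B3LYP-D3/TZVP in the gas phase (above the separate reactants, each as the data set optimised it on its own) of channel 2 lies 21.9 kcal/mol below that of channel 1. On the size of that gap: the blind forecast of 12.0 kcal/mol for the gap by which channel 2 would lie below the other, both barriers taken in electronic energy at B3LYP-D3/TZVP in the gas phase (above the separate reactants, each as the data set optimised it on its own), came out 9.9 kcal/mol too small. For the two product sides, the reaction energy in electronic energy at B3LYP-D3/TZVP in the gas phase (between the molecules of the two sides, each as the data set optimised it on its own) on channel 1, 0.3 kcal/mol, is higher than that on channel 2, -1.8 kcal/mol. No winner is named among these channels: the data set holds further channels from this reactant that are not told here.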